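`[CH:6]#[N+:4][NH-:7].C/[CH:2]=[CH:3]/CO`

Look with me at the ring of five atoms in which the bonds change: C6, N4 and N7 from one molecule, C2 and C3 from the other. That ring of reacting atoms is the shape of the saddle point.

What are the two molecules? One is `[CH:6]#[N+:4][NH-:7]`, a chain of three heavy atoms with a formal positive charge on N4 and a formal negative charge on N7. The other is `C/[CH:2]=[CH:3]/CO`, an alkene that bears a methyl group on C2 and a hydroxymethyl group on C3. The product is `C[C@H:2]1[CH:6]=[N:4][NH:7][C@@H:3]1CO`.

Which bonds must change? C6-C2 forms, and N7-C3 forms. C6-N4 is drawn triple in the reactant and double in the product. C2-C3 drops to a single bond. You can read all of that off the drawings.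

How high is the barrier of this step? Here you have to ask at once at which level. The saddle point and the minima on both sides were optimised at one level, and every other level is a single point on those structures. As for the convention, the level is B3LYP-D3(BJ)/def2-SVP in the gas phase and the energies are given in electronic energy, unless something else is named; a barrier is counted from the separated molecules.

Now two questions for you. What does going to each of the other levels do to the barrier? And what does the barrier itself come to at each of them?

Take the shifts one by one, starting with the levels that keep the name of the geometry's own. Going from B3LYP-D3(BJ)/def2-SVP to B3LYP/6-31G(d)//B3LYP-D3(BJ)/def2-SVP, in electronic energy in the gas phase, raises the barrier, counted from the separated molecules, by 5.0 kcal/mol. With the other basis set, going from B3LYP-D3(BJ)/def2-SVP to B3LYP/def2-SVP//B3LYP-D3(BJ)/def2-SVP, in electronic energy in the gas phase, raises the barrier, counted from the separated molecules, by 6.4 kcal/mol.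

What about the next name in the row? Going from B3LYP-D3(BJ)/def2-SVP to M06-2X/6-31G(d)//B3LYP-D3(BJ)/def2-SVP, in electronic energy in the gas phase, moves the barrier, counted from the separated molecules, by 0.7 kcal/mol, which counts as about the same.

Two levels remain, and they share a name as well. Going from B3LYP-D3(BJ)/def2-SVP to PBE0-D3(BJ)/def2-SVP//B3LYP-D3(BJ)/def2-SVP, in electronic energy in the gas phase, moves the barrier, counted from the separated molecules, by 0.4 kcal/mol, which counts as about the same. For its partner, going from B3LYP-D3(BJ)/def2-SVP to PBE0-D3(BJ)/def2-TZVP//B3LYP-D3(BJ)/def2-SVP, in electronic energy in the gas phase, raises the barrier, counted from the separated molecules, by 1.9 kcal/mol.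

You have the shifts; now you want the barriers themselves, in the same order of levels. In the calculation, the barrier in electronic energy above the separated molecules in the gas phase, always with the saddle point and the minima on both sides as optimised at B3LYP-D3(BJ)/def2-SVP, comes to 4.9 kcal/mol at B3LYP-D3(BJ)/def2-SVP, 9.9 kcal/mol at B3LYP/6-31G(d), 11.3 kcal/mol at B3LYP/def2-SVP, 5.6 kcal/mol at M06-2X/6-31G(d), 4.5 kcal/mol at PBE0-D3(BJ)/def2-SVP and 6.8 kcal/mol at PBE0-D3(BJ)/def2-TZVP.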